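Let's begin with what you can read off the drawing, `O=[N+]([O-])c1ccc([C:1]#[N+:9][CH2-:2])cc1.C/[CH:5]=[CH:4]\C=O>>C[C@@H:5]1[CH2:2][N:9]=[C:1](c2ccc([N+](=O)[O-])cc2)[C@@H:4]1C=O`. One reactant, `O=[N+]([O-])c1ccc([C:1]#[N+:9][CH2-:2])cc1`, is a chain of three atoms: C1 is triply bonded to N9, N9 carries the positive charge, and the methylene end C2 carries the negative one. On C1 sits a 4-nitrophenyl group. The partner, `C/[CH:5]=[CH:4]\C=O`, has the double bond C4-C5, with a formyl group on C4 and a methyl group on C5.

What has to happen? C1-C4 forms, C2-C5 forms, C1-N9 drops from a triple to a double bond, and C4-C5 drops to a single bond. The product, `C[C@@H:5]1[CH2:2][N:9]=[C:1](c2ccc([N+](=O)[O-])cc2)[C@@H:4]1C=O`, holds a five-membered ring with one nitrogen in it. Notice where the formyl group stands: on C4, at one end of a forming bond, with C1 and its group at the other end.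

All four members share this partner and these labels. The group on C1 is what varies. Beside the 4-nitrophenyl case you have `[CH2-:2][N+:9]#[C:1]C(C)(C)C` with a tert-butyl group, `[CH2-:2][N+:9]#[C:1]C` with a methyl group and `[CH2-:2][N+:9]#[C:1]c1ccc(F)cc1` with a 4-fluorophenyl group. Sort them by the atom bonded to C1. The 4-nitrophenyl and 4-fluorophenyl members put a ring carbon there, with the nitro group or the fluorine at the para position. The tert-butyl and methyl members put a saturated carbon there.

What would you forecast from these drawings? The forecaster reasoned that a methyl group would disturb the ylide only weakly. The forecaster expected that the methyl member would have the lowest barrier. The tert-butyl group should act much like methyl on the electrons, and its size at C1 should cost enough to place it second. The forecaster argued that an aryl ring on C1 would spread the charge of the ylide and stabilise it as a reactant. It reasoned that this would make the ylide a poorer nucleophile and raise the barrier. The 4-fluorophenyl member should stand third, with a ring acting much like plain phenyl. The nitro group would pull charge hardest through the ring, so the forecaster expected the 4-nitrophenyl member to have the highest barrier.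

Now to the energies. Energies are given in electronic energy at ωB97M-V/def2-TZVP//B3LYP-D3(BJ)/def2-SVP in the gas phase and a barrier is counted from the separated molecules, unless something else is named. The blind forecast that the barriers would rise in the order the methyl member, the tert-butyl member, the 4-fluorophenyl member and the 4-nitrophenyl member does not hold: in rising order of the barrier in electronic energy above the separated molecules at ωB97M-V/def2-TZVP//B3LYP-D3(BJ)/def2-SVP in the gas phase: the tert-butyl member, -1.5 kcal/mol; the methyl member, -0.3 kcal/mol, and the 4-fluorophenyl member, 0.2 kcal/mol, and the 4-nitrophenyl member, 0.2 kcal/mol, about the same. Across the four members the calculation finds a range of 1.7 kcal/mol between the lowest and the highest value of the barrier in electronic energy above the separated molecules at ωB97M-V/def2-TZVP//B3LYP-D3(BJ)/def2-SVP in the gas phase in the series. Another method gives a range of 2.7 kcal/mol between the lowest and the highest value of the barrier in electronic energy above the separated molecules at B3LYP-D3(BJ)/def2-SVP in the gas phase in the series.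

What does the reaction energy do from member to member? In rising order of the reaction energy in electronic energy between the separate, relaxed molecules of the two sides at ωB97M-V/def2-TZVP//B3LYP-D3(BJ)/def2-SVP in the gas phase: the 4-nitrophenyl member, -76.5 kcal/mol; the 4-fluorophenyl member, -75.3 kcal/mol, and the methyl member, -75.1 kcal/mol, and the tert-butyl member, -74.9 kcal/mol, about the same.

Next, the geometry of the saddle point. How long are the two forming bonds there? Take C2-C5: in rising order of the length of C2-C5 at the transition state: the 4-fluorophenyl member, 2.39 Å, and the 4-nitrophenyl member, 2.39 Å, and the tert-butyl member, 2.40 Å, about the same; the methyl member, 2.46 Å. For the ring-bearing members, the optimised structures have C1-C4 measuring 2.55 Å at the transition state of the 4-nitrophenyl member and C1-C4 measuring 2.57 Å at the transition state of the 4-fluorophenyl member. For the two members with a saturated carbon on C1, they have C1-C4 measuring 2.58 Å at the transition state of the methyl member and C1-C4 measuring 2.60 Å at the transition state of the tert-butyl member.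

How far have these bonds come at that point? By bond order is meant the Wiberg bond order in the IAO basis, at B3LYP-D3(BJ)/def2-SVP. Set a ring on C1 beside a methyl group on C1. C1-C4 stands at 16% of its change in bond order at the transition state of the 4-nitrophenyl member, and C2-C5 stands at 27% of its change in bond order. C1-C4 stands at 12% of its change in bond order at the transition state of the methyl member, and C2-C5 stands at 25% of its change in bond order. Now the tert-butyl group: C1-C4 stands at 13% of its change in bond order at the transition state of the tert-butyl member, and C2-C5 stands at 26% of its change in bond order. And the fluorine-bearing ring: C1-C4 stands at 15% of its change in bond order at the transition state of the 4-fluorophenyl member, and C2-C5 stands at 26% of its change in bond order. The transition state is early in all four members.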